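Let us begin with what the forecaster could see: the drawn structures, the bonds that change and the question put to it. It could see no energy, no length and no bond order from any calculation. We put the step on the board: `CCOC(=O)[C:9]#[N+:4][O-:2].[CH:5]#[CH:3]>>CCOC(=O)[c:9]1[n:4][o:2][cH:3][cH:5]1`. As drawn, from left to right, this step is a 1,3-dipolar cycloaddition of a nitrile oxide to an alkyne. Partner A is `CCOC(=O)[C:9]#[N+:4][O-:2]`, which bears O2, N4 and C9, and partner B is `[CH:5]#[CH:3]`, which bears C3 and C5.

Let us read the drawing slowly. In partner A, C9 carries the ester group and is joined to N4, and N4 is joined to O2. In partner B, C3 and C5 are joined by a triple bond, and each carries one hydrogen. C9-C5 and O2-C3 are the two bonds that form. They close a ring of five atoms: C9, N4, O2, C3 and C5.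

The forecaster reasoned that the ester group on C9 should draw electron density out of the dipole. It reasoned that this should lower the empty orbital of the dipole and bring the barrier down. From there the forecaster guessed a single figure for the barrier above the complex of the two partners, with zero-point energy included. The forecaster expected the ring closure to release a very large energy. It reasoned that the saddle point should therefore sit early, with both forming bonds still long. It guessed a length for C9-C5 and a separate length for O2-C3, and it expected the carbon-oxygen bond to be the longer of the two.

Now we go to the calculation, and to the saddle point itself. The optimised structure has C9-C5 measuring 2.19 Å at the transition state. The forecast of 2.18 Å for C9-C5 turned out 0.01 Å too short, which counts as a hit. At the oxygen end we mark O2-C3 measuring 2.46 Å, and the forecast of 2.40 Å for O2-C3 turned out 0.06 Å too short, which counts as a hit. For scale, we add C9-C5 measuring 1.43 Å at the product end of the path and O2-C3 measuring 1.35 Å.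

Next we ask what it costs to reach this geometry. We fix the convention: unless something else is named, barriers are counted from the complex of the two partners and given in electronic energy with zero-point energy, in the gas phase, at B3LYP-D3(BJ)/def2-TZVP//B3LYP-D3(BJ)/def2-SVP. The calculation asks for 15.3 kcal/mol of electronic energy to distort partner A into its transition-state shape at B3LYP-D3(BJ)/def2-SVP in the gas phase. On the other side stands 3.3 kcal/mol of electronic energy to distort partner B into its transition-state shape at B3LYP-D3(BJ)/def2-SVP in the gas phase. Once the two are in contact, we have an electronic interaction energy of -11.5 kcal/mol between the two distorted partners at the transition state at B3LYP-D3(BJ)/def2-SVP in the gas phase. The 15.3 kcal/mol of electronic energy to distort partner A, the 3.3 kcal/mol of electronic energy to distort partner B and the electronic interaction energy of -11.5 kcal/mol between them add up to the barrier of 7.1 kcal/mol in electronic energy above the separated molecules at B3LYP-D3(BJ)/def2-SVP in the gas phase. The climb that concerns us comes out as a barrier of 12.2 kcal/mol above the complex of the two partners, in electronic energy with zero-point energy at B3LYP-D3(BJ)/def2-TZVP//B3LYP-D3(BJ)/def2-SVP in the gas phase. The blind forecast of 11.5 kcal/mol for the barrier in electronic energy with zero-point energy above the complex of the two partners at B3LYP-D3(BJ)/def2-TZVP//B3LYP-D3(BJ)/def2-SVP in the gas phase turned out 0.7 kcal/mol too low, which counts as a hit. For the whole step we note a -71.4 kcal/mol reaction energy between the minima at the two ends of the path, in electronic energy with zero-point energy at B3LYP-D3(BJ)/def2-TZVP//B3LYP-D3(BJ)/def2-SVP in the gas phase.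

That leaves the question of where on the path this saddle point stands. The charges are IAO charges and the bond orders are of Wiberg's kind, in the IAO basis, at B3LYP-D3(BJ)/def2-SVP. The two new bonds carry a C9-C5 bond order of 0.27 at the transition state and an O2-C3 bond order of 0.17. Inside the partners we write an N4-O2 bond order of 1.49, a C9-N4 bond order of 2.06 and a C5-C3 bond order of 2.70. C9-C5 has covered 21% of the way to its product bond order, and O2-C3 has covered 15% of the way to its product bond order. The two forming bonds have made 18% of their change in bond order on average. The path has a single stage. The blind forecast that the transition state would be early holds: the saddle point is early.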